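An answer here begins with the groups beside each moving bond, and the drawings supply them.

A neural network potential named OrbMol v2 gave the energies and geometries.

Compound P, `CS(=O)(=O)Cc1cccc(Nc2nc[c:6](Cl)[c:5](-[c:7]3[c:1]([O:2]C)cc(F)c[cH:3]3)[n:4]2)c1`, links a pyrimidine ring to a benzene ring through C7-C5. The pyrimidine ring also holds an amine nitrogen that leads to a further benzene ring with a methylsulfonylmethyl arm, and the benzene ring on the axis holds a fluorine opposite that axis. Around C7-C5 of compound P, C6 bears a chlorine, N4 is bare, C1 bears a methoxy group and C3 bears a hydrogen.

Compound Q, `C[O:13][c:9]1ccc(Cl)[cH:12][c:8]1-[c:15]1[c:10](Cl)cc2c(N3CCN(C(=O)c4ccc([N+](=O)[O-])o4)CC3)ncnc2[cH:11]1`, links a chlorine-bearing benzene ring through C8-C15 to the benzene half of a quinazoline core, whose pyrimidine half holds a piperazine ring and, beyond it, a nitrofuran amide. Of the four atoms beside the axis of compound Q, C10 bears a chlorine, C11 bears a hydrogen, C9 bears a methoxy group and C12 bears a hydrogen.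

Compound R, `CCC[CH2:21][c:20]1nc[o:23][c:19]1-[c:17]1[cH:18]cc(NC(=O)C(=O)NC(C)(C)C)c[c:24]1OC`, links an oxazole ring through C19-C17 to a benzene ring. A butyl chain hangs from the oxazole ring, and an oxalamide arm ending in a tertiary butyl group sits on the benzene ring, opposite the axis. Of the four atoms beside the axis of compound R, C24 bears a methoxy group, C18 bears a hydrogen, C20 bears a methylene carbon and O23 is bare.

Read side by side, these lists give the neighbours that pass one another.

In each the step is a turn around the bond that joins two aromatic rings, through the flat form.

How do the barriers rank across the set?

Gas-phase electronic energy is meant, counted from the first minimum.

The computation shows a climb of 9.6 kcal/mol to the saddle point for compound P and a saddle point 14.9 kcal/mol above the start for compound Q. The remaining entry is a climb of 3.9 kcal/mol to the saddle point for compound R.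

Each barrier comes from one starting conformer only.

Placed in sequence, the values answer the question.

The barriers rise in the order compound R, compound P, compound Q.

The path of each molecule comes next, beginning with compound P. At the saddle point C1 of compound P faces N4 and C3 faces C6. The twist of one ring against the other of compound P reads 0° in the transition state, against about 65° in the form it leaves and about 65° in the form it reaches. On the edge where C1 of compound P faces N4, the closest contact at the saddle point is O2···N4 at 2.54 Å. The end minus the start of compound P is 0.0 kcal/mol, too little to call one the lower.

Compound Q takes its turn. At the saddle point C9 of compound Q faces C11 and C12 faces C10. The angle between the two ring planes of compound Q goes from about 65° in the form it leaves to 2° at the saddle point and to about 65° in the form it reaches. Where C9 of compound Q passes C11, the nearest approach is O13···H11 at 1.91 Å. The second minimum of compound Q sits 1.3 kcal/mol above the first.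

Compound R comes last. Going through the plane brings C20 of compound R past C18 and O23 past C24. The twist about C19-C17 of compound R reads 1° in the transition structure, against about 70° in the form it leaves and about 50° in the form it reaches. At the transition state, where C20 of compound R meets C18, H21···H18 is down to 2.00 Å. The group joined through C21-C20 of compound R turns as well. The end minus the start of compound R comes to 0.8 kcal/mol, and the two count as level.

The energies carry a note on their origin.

The potential approximates ωB97M-V in def2-TZVPD.

The paths carry a note of their own.

Each molecule has one located transition state here, and others may exist.

The comparison ends with a remark on the set as a whole.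

The molecules differ in more than the groups beside the axis.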